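A: The forecaster could see the drawn structures, the bonds that change, the level and the medium, and it could see no number of the calculation. The drawn step is `C[c:3]1[n:6][n:5][n:9](-c2cccc(C#N)c2)[n:7]1>>C[C:3]#[N+:7][N-:9]c1cccc(C#N)c1.[N:6]#[N:5]`.

B: Read the drawing for me. What is in the reactant?

A: The reactant holds a five-membered ring of one carbon and four nitrogens. Round the ring run C3, N6, N5, N9 and N7. C3 bears the methyl group and N9 bears the cyanophenyl group. C3-N6 and N9-N5 break. N5 and N6 leave as dinitrogen, and the other product has a triple bond between C3 and N7, with N7 still joined to N9.

A: As drawn, from left to right, this step is a loss of dinitrogen from a 2,5-disubstituted tetrazole to a nitrile imine.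

B: What should it cost to open that ring?

A: The forecaster reasoned that the ring would surrender a great deal of stabilisation before the two triple bonds could form. It expected the products to sit well above the reactant, and it reasoned that the saddle point should therefore be late. The forecaster expected both breaking bonds to stretch far beyond their ring values.

B: And the barrier, with a small gas molecule set free?

A: The forecaster thought that releasing it would help the free energy at the product end and do little at the barrier.

B: Which of the two bonds should run ahead?

A: The forecaster expected C3-N6 to be the more advanced, because C3 would rehybridize toward the triple bond early. It expected N9-N5 to lag somewhat, with that contact still holding the leaving dinitrogen. The forecaster concluded that C3-N6 would be the longer of the two at the saddle point.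

B: Start at the reactant end, then. How long are those two ring bonds?

A: The optimised ring has C3-N6 measuring 1.36 Å at the reactant end of the path and N9-N5 measuring 1.33 Å.

B: And at the saddle point, taking the carbon-nitrogen bond to begin with?

A: The calculation locates a saddle point with a single imaginary frequency of 440i cm-1. That structure has C3-N6 measuring 1.77 Å at the transition state. The forecast of 2.10 Å for C3-N6 was 0.33 Å too long.

B: The nitrogen-nitrogen bond?

A: In the same structure the calculation has N9-N5 measuring 2.20 Å. The forecast of 1.95 Å for N9-N5 was 0.25 Å too short.

B: What does the imaginary mode move?

A: C3-N6 makes up 88% of the stretching of the two breaking bonds in the imaginary mode, and N9-N5 makes up 12% of the stretching of the two breaking bonds in the imaginary mode.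

B: Can you go beyond geometry?

A: The bond orders are of Wiberg's kind, in the IAO basis and the charges are IAO charges, at B3LYP-D3(BJ)/def2-SVP. The saddle point has C3-N6 with a bond order of 0.54 at the transition state and N9-N5 with a bond order of 0.30. Beside them stand C3-N7 with a bond order of 1.91 and N5-N6 with a bond order of 2.52. C3-N6 has covered 59% of the way to its product bond order, and N9-N5 has covered 76% of the way to its product bond order. On average the two breaking bonds stand at 68% of their change in bond order. On the position of the transition state along the path, the blind forecast that the transition state would be late holds: this is a late transition state.

B: Does the path have any intermediate stop, and how do the two bonds run along it?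

A: The path runs in one stage, and along the path C3-N6 lags behind N9-N5.

B: What happens to the charges on the atoms that part company?

A: The calculation places a charge of 0.15 e on N9 at the reactant end of the path and a charge of -0.19 e on N9 at the transition state. At the other break, the calculation places a charge of -0.20 e on N6 at the reactant end of the path and a charge of -0.04 e on N6 at the transition state.

B: That leaves the energies. On what footing do they stand?

A: Here energies are given in free energy (low modes after Grimme, 1 atm) at ωB97M-V/def2-TZVP//B3LYP-D3(BJ)/def2-SVP in the gas phase, unless something else is named, and a barrier is counted from the minimum at the reactant end of the path. The step as a whole comes with a reaction energy of 9.9 kcal/mol in free energy (low modes after Grimme, 1 atm) between the minima at the two ends of the path at ωB97M-V/def2-TZVP//B3LYP-D3(BJ)/def2-SVP in the gas phase.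

B: And the climb to the saddle point?

A: The path carries a barrier in free energy (low modes after Grimme, 1 atm) above the minimum at the reactant end of the path at ωB97M-V/def2-TZVP//B3LYP-D3(BJ)/def2-SVP in the gas phase that comes to 40.6 kcal/mol. The blind forecast of 38.0 kcal/mol for the barrier in free energy (low modes after Grimme, 1 atm) above the minimum at the reactant end of the path at ωB97M-V/def2-TZVP//B3LYP-D3(BJ)/def2-SVP in the gas phase was 2.6 kcal/mol too low.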